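At the reactant end of the path, before any bond has started to change, every atom of the step belongs to one molecule. The reaction as drawn is `COC(=O)[C:6]1=[CH:4][C@@H:11]2[O:2][C:9](=O)[C@H:3]1[CH:10]=[C:1]2CO>>COC(=O)[c:6]1[cH:4][cH:11][c:1](CO)[cH:10][cH:3]1.O=[C:9]=[O:2]`. The step drawn here, read from left to right, is a retro-Diels-Alder loss of carbon dioxide from the bicyclic adduct of a 2-pyrone and an alkyne. The reactant, `COC(=O)[C:6]1=[CH:4][C@@H:11]2[O:2][C:9](=O)[C@H:3]1[CH:10]=[C:1]2CO`, is a bicycle with two bridgehead carbons, C3 and C11, each carrying one hydrogen. Three bridges join them. One bridge runs through C6 and C4, which share a drawn double bond; C6 is bonded to C3, and C4 to C11. Another runs through C10 and C1, again with a drawn double bond; C10 is bonded to C3, and C1 to C11. The remaining bridge is the lactone unit: C9, which carries the carbonyl oxygen, is bonded to C3, and the ring oxygen O2 joins C9 to C11. The carbons C3, C6, C4, C11, C1 and C10 make up a six-membered ring. Through C9 and O2, two other six-membered rings close, one with C6 and C4, the other with C10 and C1.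

The substituents stand next to the bridgeheads. C6, the neighbour of C3, bears the methyl ester group, attached through its carbonyl carbon. C1, the neighbour of C11, bears the hydroxymethyl group. C4 and C10 each carry one hydrogen.

Two bonds break: C3-C9 at one bridgehead, a carbon-carbon bond, and C11-O2 at the other, a carbon-oxygen bond. None forms. The lactone bridge leaves as one unit: C9 and O2 stay bonded to each other and, with the carbonyl oxygen on C9, make up carbon dioxide, `O=[C:9]=[O:2]`. O2-C9 rises to a double bond. The six ring carbons stay joined in the same sequence and end as the benzene ring of `COC(=O)[c:6]1[cH:4][cH:11][c:1](CO)[cH:10][cH:3]1`. C6-C4 and C10-C1, drawn double in the reactant, and C3-C6, C3-C10, C4-C11 and C11-C1, drawn single, all end as bonds of that ring. No hydrogen moves: C3, C4, C10 and C11 carry one hydrogen each in the product, as in the reactant. The two stereocentres at C3 and C11 are gone in the product. The ester group on C6 and the hydroxymethyl group on C1 come through intact and stand para to each other on the new ring.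

A bond's progress is the share made of its change in Wiberg bond order from end to end of the path; the energies, electronic, in the gas phase, at B3LYP-D3(BJ)/def2-SVP, count from the minimum at the reactant end of the path. The barrier comes to 15.1 kcal/mol, the reaction energy to -54.4 kcal/mol. At the saddle point C3-C9 measures 1.74 Å (bond order 0.65) and C11-O2 measures 1.93 Å (bond order 0.45). The 372 steps of its class, computed alike, have a median of 39% for how far the two breaking bonds have come at the saddle point, and eight of ten lie between 36% and 41%; here it is 39% on the mean: this step lies inside that span. Of these steps the half with a reaction energy of -53.4 kcal/mol or under has its saddle points at a median of 39%, the other half at 39%: within a point of each other: in this class the two halves do not part; this step is of the more downhill half. Three classes computed alike, in the order of their median reaction energies, each with that median and with the median of how far the bonds have come at its saddle points: this step's class, 372 steps: -53.4 kcal/mol, 39%; a [3,3]-sigmatropic rearrangement of an allylic imidate to an amide (the Overman type), 221 steps: -20.4 kcal/mol, 44%; a 1,2-shift of silicon from carbon to oxygen in an acylsilane, 56 steps: +31.7 kcal/mol, 53%. In 0 of every 100 steps of this step's class the bond that stands in C3-C9's place is further along at the saddle point than the one in C11-O2's, in 83 the other way round; in 17 the two are level or no call can be made; in this step C11-O2 is the further along. Within 3 points of the median of this step's class: there lie eight of ten or more of its steps, and so much a next step of the class has to allow for.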